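`c1ccc(C[N+:7]([CH-:6][CH:3]=[CH2:9])=[CH2:5])cc1`

The bonds to be made and broken here lie among the labelled atoms C5, C9, N7, C6 and C3 of `c1ccc(C[N+:7]([CH-:6][CH:3]=[CH2:9])=[CH2:5])cc1>>c1ccc(C[N:7]2[CH:6]=[CH:3][CH2:9][CH2:5]2)cc1`. The reactant is an open chain, neutral overall, with two formal charges on neighbouring atoms: N7 carries the positive one and C6 the negative one. N7 holds three groups: a benzyl group, C6 by a single bond, and C5 by a double bond. C5 is a methylene end. C6 bears one hydrogen and a vinyl group, made up of C3, which bears one hydrogen, and C9, a second methylene end. C5 and C9 stand at the two ends of the chain C5, N7, C6, C3, C9. The new bond C5-C9 forms between these ends, and no pair of atoms bonded in the reactant comes apart. In the same step N7-C5 drops to a single bond, C3-C9 drops to a single bond, and C6-C3 rises to a double bond. The product carries no formal charges, and N7 now bears three single bonds. What is new in the product is a five-membered ring.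

As drawn, this reaction is a 1,5-electrocyclisation of a C-vinyl azomethine ylide; a card (the numbers of one class's reactions, counted together) of that class is counted over 35 such reactions that we have computed ourselves; without exception they start from an azomethine ylide with a CH2 end, a vinyl group as the only group on its other carbon and a carbon group other than methyl on nitrogen. The level is ωB97M-V/def2-TZVP//B3LYP-D3(BJ)/def2-SVP in the gas phase, the energies are electronic, and a barrier counts from the minimum at the reactant end of the path. On the card the middle eight tenths of the barriers run from 7.6 kcal/mol to 9.4 kcal/mol, around a median of 8.1 kcal/mol. With each member left out in turn, the median of the others misses its barrier by 0.8 kcal/mol on the mean and comes within two kcal/mol for 89% of them. The card's estimate for this reaction, made without it, comes to 8.1 kcal/mol. The calculation on this reaction itself puts the barrier at 10.3 kcal/mol. This reaction's barrier falls over the upper end of the span of eight of ten of the card's barriers. The estimate missed by 2.2 kcal/mol, too low; that is larger than the card's mean error of 0.8 kcal/mol. At the saddle point, eight of ten of the card's reactions show C5-C9 at 2.46 Å to 2.52 Å; estimate 2.49 Å, calculation 2.45 Å.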